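I start with the drawing. The first reaction is `COC[CH:3]=[CH2:4].Fc1cc(F)cc([C:2](=[O:1])[O:5][OH:9])c1>>COC[C@H:3]1[CH2:4][O:9]1.Fc1cc(F)cc([C:2]([OH:1])=[O:5])c1`. The alkene there has a methoxymethyl group on C3, and C4 is a bare methylene end. The second alkene is `FC(F)(F)C(F)(F)[CH:3]=[CH2:4]`. Its C4 is the same methylene end, and C3 now carries a pentafluoroethyl group. The other partner, `O=C(OO)c1cc(F)cc(F)c1`, stays the same in both reactions.

What has to happen? O9 moves over to the alkene. C3-O9 and C4-O9 form, O9-O5 and O9-H9 break, and H9-O1 forms. C3 takes a new bond, so the change sits directly on a reacting atom.

From the structures one would expect the oxygen transfer to be electrophilic, with O9 taking electron density from the alkene pi bond. The forecaster judged that the methoxymethyl alkene would behave roughly like a simple terminal olefin. It reasoned that the five fluorines would pull strongly through the sigma framework and make C3 and C4 less nucleophilic. The forecaster concluded that the methoxymethyl member should have the lower barrier. It also guessed a size for the gap.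

Barriers are counted from the separated molecules; unless something else is named they are given in electronic energy, in the gas phase, at ωB97M-V/def2-TZVP//B3LYP-D3(BJ)/def2-SVP. The blind forecast that the methoxymethyl member would have the lower barrier holds: the barrier in electronic energy above the separated molecules at ωB97M-V/def2-TZVP//B3LYP-D3(BJ)/def2-SVP in the gas phase for the methoxymethyl member, 20.0 kcal/mol, is lower than that for the pentafluoroethyl member, 28.1 kcal/mol. Turning to the size of the gap, the blind forecast of 4.0 kcal/mol for the gap by which the methoxymethyl member would lie below the other, both barriers taken in electronic energy above the separated molecules at ωB97M-V/def2-TZVP//B3LYP-D3(BJ)/def2-SVP in the gas phase, came out 4.1 kcal/mol too small. In the calculation, the barrier in electronic energy above the separated molecules at ωB97M-V/def2-TZVP//B3LYP-D3(BJ)/def2-SVP in the gas phase of the methoxymethyl member lies 8.1 kcal/mol below that of the pentafluoroethyl member.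

Now I go into each transition state. Charges are IAO charges and bond orders are Wiberg bond orders in the IAO basis, at B3LYP-D3(BJ)/def2-SVP. The group sits on C3, so I begin with C3-O9. C3-O9 and C4-O9 are about equally far along at the transition state of the pentafluoroethyl member. At the transition state of the pentafluoroethyl member, C3-O9 is further along than O9-H9. C3-O9 is further along than O9-H9 at the transition state of the methoxymethyl member.

What about C4-O9, the other new bond to O9? At the transition state of the methoxymethyl member, C4-O9 is further along than O9-H9. At the transition state of the pentafluoroethyl member, C4-O9 is further along than H9-O1.

Next comes the peroxide bond, O9-O5. At the transition state of the methoxymethyl member, H9-O1 is less advanced than O9-O5. O9-O5 is further along than H9-O1 at the transition state of the pentafluoroethyl member.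

The hydrogen is still open. H9-O1 and O9-H9 are about equally far along at the transition state of the pentafluoroethyl member.

I go back to the carbon that carries the change. The charge on C3 at the transition state of the methoxymethyl member, -0.03 e, is more positive than that at the transition state of the pentafluoroethyl member, -0.07 e. At the oxygen end I check the remaining atoms once. The two members are about the same in the charge on O9, the charge on H9 and the charge on O5, all at the transition state.

Now the whole set of changing bonds. The mean share of their change in bond order that the several forming and breaking bonds have made at the transition state of the pentafluoroethyl member, 33%, is larger than that at the transition state of the methoxymethyl member, 27%. The transition state is early in both members. How evenly do they move? The synchronicity at the transition state of the pentafluoroethyl member, 0.80, is larger than that at the transition state of the methoxymethyl member, 0.68.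

Where does the step end? The reaction energy in electronic energy between the separate, relaxed molecules of the two sides at ωB97M-V/def2-TZVP//B3LYP-D3(BJ)/def2-SVP in the gas phase for the methoxymethyl member, -50.4 kcal/mol, is lower than that for the pentafluoroethyl member, -48.8 kcal/mol.

I set the two barriers side by side once more: the barrier in electronic energy above the separated molecules at B3LYP-D3(BJ)/def2-SVP in the gas phase for the methoxymethyl member, 8.8 kcal/mol, is lower than that for the pentafluoroethyl member, 16.1 kcal/mol.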